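Question: for the rearrangement `C/[CH:8]=[CH:9]/[CH2:4][O:5][CH:6]=[CH2:3]>>C[C@H:8]([CH2:3][CH:6]=[O:5])[CH:9]=[CH2:4]` through a boat-shaped ring of six reacting atoms, how do the bonds change along the path, where does the transition state lie, and how high is the barrier?

The reactant `[CH2:3]=[CH:6][O:5][CH2:4]/[CH:9]=[CH:8]/C` can be read directly. O5 joins two carbon fragments. On one side stands a vinyl group, C6 bonded to O5 and doubly bonded to the methylene end C3. On the other side stands the methylene C4, which is attached to C9, and C9 is doubly bonded to C8, the carbon that bears the methyl group. In the product `[CH2:4]=[CH:9][C@H:8](C)[CH2:3][CH:6]=[O:5]` C8 carries the methyl group, the chain through C3 to the aldehyde carbon C6, and the vinyl group made of C9 and C4. Two bonds change as drawn. C3-C8 forms. O5-C4 breaks. Around them, C6-O5 rises to a double bond and C4-C9 rises to a double bond, while C3-C6 drops to a single bond and C9-C8 drops to a single bond. The six atoms C3, C6, O5, C4, C9 and C8 make up the ring of the transition state, in the boat shape.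

What would one expect from the structures alone? The forecaster reasoned that the boat should cost somewhat more than the chair arrangement, and that the methyl group on C8 should add to this cost. The forecaster argued that the polar ether bond, helped by the lone pairs on oxygen, should stretch before the new carbon-carbon bond is made. The forecaster pictured a single cyclic passage, so no intermediate was expected. The forecaster held that making the strong carbonyl group should release energy, so it expected the transition state to come early.

Now the path itself. Two conventions come in here: the bond orders are of Wiberg's kind, in the IAO basis, and barriers are counted from the minimum at the reactant end of the path; unless something else is named they are given in electronic energy, in the gas phase, at B3LYP-D3(BJ)/def2-SVP.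

Look at the ring in the middle of the stretch, at the two bonds that are drawn as changing: at 50% of the stretch of the path in which the bonds change the electronic energy at B3LYP-D3(BJ)/def2-SVP in the gas phase is 30.5 kcal/mol above the minimum at the reactant end of the path, with C3-C8 at 2.34 Å (bond order 0.39), O5-C4 at 2.10 Å (0.26). Where on this stretch is the top? The calculation answers that the transition state comes at 42% of the stretch of the path in which the bonds change. On the position: the blind forecast that the transition state would be early does not hold: judged by how far the bond changes have come, the transition state is central.

Which of the two bonds is further on? The calculation finds that O5-C4 is half changed at 34% of the stretch of the path in which the bonds change, whereas C3-C8 is half changed at 58% of that stretch. On the sequence: the blind forecast that O5-C4 would change before C3-C8 along the path holds: along the path C3-C8 lags behind O5-C4. On the shape of the path: the forecast that the path would run in one stage holds: along the path the bonds change in one stage.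

The product end remains, where the question is how the new carbon-carbon contact and the old ether contact stand: at 99% of the stretch of the path in which the bonds change the electronic energy at B3LYP-D3(BJ)/def2-SVP in the gas phase is 3.8 kcal/mol above the minimum at the reactant end of the path, with C3-C8 at 1.71 Å (bond order 0.89), O5-C4 at 2.48 Å (0.02).

How high is the top? The calculation gives a barrier of 31.3 kcal/mol in electronic energy above the minimum at the reactant end of the path at B3LYP-D3(BJ)/def2-SVP in the gas phase. With the energy taken anew on the same geometry, it gives a barrier of 37.2 kcal/mol in electronic energy above the minimum at the reactant end of the path at ωB97M-V/def2-TZVP//B3LYP-D3(BJ)/def2-SVP in the gas phase. On the height: the blind forecast of 34.0 kcal/mol for the barrier in electronic energy above the minimum at the reactant end of the path at B3LYP-D3(BJ)/def2-SVP in the gas phase came out 2.7 kcal/mol too high.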